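The ring of atoms in which the bonds change holds four atoms at the saddle point of `[H]/[N:6]=[CH:3]/C.[H]/N=[C:4](\C)[NH2:5]>>[H]/N=[C:4](\C)[NH:6][C@H:3](C)[NH2:5]`: C3, N6, C4 and N5. What changes in this step is this: two carbon-nitrogen bonds form, a carbon-nitrogen bond breaks and a carbon-nitrogen double bond becomes a single bond; the class of this step holds steps that start from two molecules, taken from a public data set and computed anew, that share one pattern of such changes with it. The sorting looks at the changing bonds and at which of them share an atom, at nothing beyond in the molecules; the members hold up to 10 non-hydrogen atoms.

Which two molecules meet? One is ethanimine, `[H]/[N:6]=[CH:3]/C`: C3 carries a methyl group and a hydrogen and is double-bonded to N6, which carries one hydrogen. The other is acetamidine, `[H]/N=[C:4](\C)[NH2:5]`: C4 carries a methyl group, an imino nitrogen with its hydrogen, and the amino nitrogen N5 with two hydrogens.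

Which of the carbon-nitrogen bonds are made and which are lost? N5-C3 forms, joining the amino nitrogen of acetamidine to the imine carbon of ethanimine. C4-N6 forms, joining the imine nitrogen of ethanimine to the central carbon of acetamidine. C4-N5 breaks. C3-N6 drops to a single bond.

What does each reacting atom bear in the product, `[H]/N=[C:4](\C)[NH:6][C@H:3](C)[NH2:5]`? N6 bears C3, C4 and one hydrogen. C3 is a stereocentre as drawn, bearing N6, N5, a methyl group and a hydrogen. N5 bears C3 and two hydrogens. C4 bears N6 where acetamidine had N5.

One level throughout, B3LYP-D3(BJ)/def2-SVP, geometries and harmonic frequencies included; 298.15 K, ideal gases at 1 atm each; in this class two molecules meet at the saddle point; each barrier is taken from the separated molecules. From electronic to Gibbs free energy a barrier adds three changes: zero-point energy, thermal enthalpy, and entropy times minus the temperature. This step has an electronic barrier of 50.4 kcal/mol; in free energy it stands at 65.3 kcal/mol: a correction of +14.9 kcal/mol. The entropy term alone comes to +14.4 kcal/mol: at the saddle point two molecules move as one unit, and free motion has turned into vibration.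

Among 102 steps of this class the correction runs from +12.0 kcal/mol to +15.1 kcal/mol in four cases of five, with +13.9 kcal/mol as its median; the step told here lies inside that range. Adding 13.9 kcal/mol to the electronic barrier of each of these steps gave the one in free energy to within 1.9 kcal/mol in at least four cases in five: the margin to keep. 50.4 kcal/mol plus 13.9 kcal/mol makes 64.3 kcal/mol; computed: 65.3 kcal/mol; the gap, 1.0 kcal/mol, lies inside the margin.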